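`Cl[C:1]#[N+:7][N-:8]c1ccccc1.c1coc([C:5]#[CH:6])c1`

The ring to watch has five atoms, C1, N7, N8, C5 and C6, and they come from two molecules: `Cl[C:1]#[N+:7][N-:8]c1ccccc1.c1coc([C:5]#[CH:6])c1>>Cl[c:1]1[n:7][n:8](-c2ccccc2)[c:5](-c2ccco2)[cH:6]1`. Left-hand molecule: a chain of three atoms, C1, N7 and N8, with charges drawn on it. C1 carries a chlorine and is triple-bonded to N7. N7 has the formal positive charge, N8 the formal negative charge, and the two nitrogens are singly bonded to each other. N8 carries a phenyl group. Right-hand molecule: an alkyne, C5 triple-bonded to C6. C5 carries a furan ring, attached at the ring carbon next to the oxygen, and C6 carries a hydrogen. Each end of the three-atom chain goes to one alkyne carbon. At one end, C1-C6 forms, linking the chlorine-bearing carbon to the hydrogen-bearing alkyne carbon. At the other end, N8-C5 forms, linking the phenyl-bearing nitrogen to the furan-bearing carbon. C1-N7 and C6-C5 each give up their triple bond in the same step. New in the product is a five-membered pyrazole ring: C1 now bears the chlorine as a ring substituent, N8 the phenyl group, C5 the furan ring and C6 its hydrogen, and the formal charges are gone. A card (the numbers of one class's reactions, counted together) of this reaction's class rests on 31 reactions that we have computed ourselves; each is, as drawn, a 1,3-dipolar cycloaddition of a nitrile imine to an alkyne; they all pair a nitrile imine with a terminal alkyne; where a reaction has more than one path, the card counts the one that bonds the substituted carbon of the alkyne to the nitrogen end of the dipole; each holds 17 to 23 non-hydrogen atoms in all. Energies are electronic energies at ωB97M-V/def2-TZVP//B3LYP-D3(BJ)/def2-SVP in the gas phase; a barrier counts from the separated molecules. From 1.7 kcal/mol to 7.0 kcal/mol run the middle eight tenths of the card's barriers; the median of all is 3.2 kcal/mol. For a member left out, the estimate by the others' median lies 2.1 kcal/mol from its calculated barrier on the mean; it comes within two kcal/mol for 55% of the members. Left out in its turn, this reaction is given 3.2 kcal/mol. The calculation on this reaction itself puts the barrier at 3.7 kcal/mol. The range of eight in ten of the card's barriers has this one inside it. The estimate stands 0.5 kcal/mol too low, which is smaller than the 2.1 kcal/mol that the card errs by on the mean. At the saddle point, C1-C6 measures 2.26 Å to 2.34 Å in eight of ten of the card's reactions, 2.30 Å by the card's estimate and 2.34 Å in the calculation; N8-C5 measures 2.55 Å to 2.81 Å in eight of ten of the card's reactions, 2.67 Å by the card's estimate and 2.71 Å in the calculation.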